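A first look at the structures: `c1cccc2ccc([c:4]([O-:7])c21)C(C)(C)C.Fc1ccc(cc1)[CH2:9][Br:8]>>[CH2:9]([O:7][c:4]1c(C(C)(C)C)ccc2c1cccc2)c1ccc(F)cc1.[Br-:8]`. The forecaster pictured O7 attacking C9 from the back side while bromide leaves. What happens here is a displacement of halide from an alkyl halide by an aryloxide.

What do the drawings give? The substrate carries its formal charge on O7, which is bonded to C4 of a naphthalene ring system. A tert-butyl group stands on the ring carbon next to C4. The fluorobenzyl bromide has C9 bonded to Br8 and to a benzene ring with fluorine in the para position. In the product O7 is bonded to both C4 and C9, and bromide stands alone. O7-C9 forms and C9-Br8 breaks.

How high should the barrier be? The forecaster reasoned that the charge on O7 spreads into the naphthalene rings and leaves a weaker nucleophile than an alkoxide. The tert-butyl group should limit the approach to the oxygen and raise the barrier a little. The fluorophenyl ring should help the nearly planar C9 in the transition structure, and bromide should leave easily.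

What should the transition state look like? The step should release energy because a strong carbon-oxygen bond would form and a stable bromide ion would leave. The forecaster inferred a somewhat early transition state. C9-Br8 should stretch from its normal length. O7-C9 should stay long against its final length. The tert-butyl group and the benzylic carbon should favour a fairly open geometry.

Now for the calculation. OrbMol v2 (a neural network potential) yielded energies and geometries. Barriers start from the complex of the two partners, as gas-phase electronic energy, if nothing else is said. For this step the computation shows a barrier of 15.6 kcal/mol. The blind forecast of 12.0 kcal/mol for the barrier lies 3.6 kcal/mol under the calculated value. The barrier comes from a single initial conformer.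

What do the bonds look like at the transition state? GFN2-xTB supplied charges and Wiberg bond orders. The two bonds that form and break show an O7-C9 bond order of 0.30 in the transition state and a C9-Br8 bond order of 0.45. On the other side of O7 stands a C4-O7 bond order of 1.32.

Where has the charge gone? The substrate has given up charge at the transition state, and the fluorobenzyl bromide has taken up charge at the saddle point.

What of the breaking bond? The reactant side has C9-Br8 measuring 1.97 Å at the path's start, and the saddle point has C9-Br8 measuring 2.49 Å in the transition structure. The forecast of 2.30 Å for C9-Br8 is 0.19 Å shorter than the calculated value.

One length remains, that of the forming bond. The saddle point shows O7-C9 of length 2.10 Å at the saddle, and the product side shows O7-C9 at 1.45 Å at the path's end. The blind forecast of 2.05 Å for O7-C9 at the saddle is 0.05 Å shorter than the calculated value. The potential was trained to match ωB97M-V/def2-TZVPD.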